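A: The forecaster had only the drawing: `CC[C:4]1=[C:6](C)[CH2:9]O[CH2:5]1>>CC[c:4]1[c:6](C)[cH:9]o[cH:5]1.[H][H]`. It thought that H5 on C5 and H9 on C9 would leave in a single event, with the ring left behind as a furan.

B: What kind of step is that, as drawn?

A: The step drawn here, read from left to right, is a loss of dihydrogen from a five-membered ring (a 1,4-elimination across the ring).

B: Then what did the forecaster make of the barrier?

A: The forecaster reasoned that the cost would lie in bending two carbon-hydrogen bonds toward each other. It expected the ring carbons to rehybridise as the hydrogens were pushed to bonding distance, and that this would set the barrier.

B: And the two breaking bonds, would they differ from each other?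

A: The ethyl group sits on C4 and the methyl group on C6, one bond away from the carbons that lose hydrogen. The forecaster judged both groups to be weak donors of like kind. It expected neither to bear on the breaking bonds, so the two should stretch alike.

B: Where on the path would the transition state sit?

A: The forecaster argued that the ring oxygen would give the furan a weak driving force. It concluded that the transition state should lie near the middle of the path.

B: Then on to the calculation. Take the bond at C9, and give me its length at both points.

A: The optimised structures have an H9-C9 distance of 1.11 Å at the reactant end of the path and an H9-C9 distance of 1.51 Å at the transition state. The forecast of 1.50 Å for H9-C9 came out 0.01 Å too short, which counts as a hit.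

B: Does the bond across the ring, at C5, look any different?

A: Here we have a C5-H5 distance of 1.11 Å at the reactant end of the path and a C5-H5 distance of 1.51 Å at the transition state. The forecast of 1.50 Å for C5-H5 came out 0.01 Å too short, which counts as a hit.

B: And the two hydrogens that meet?

A: They show an H9-H5 distance of 1.06 Å, and the departing dihydrogen shows an H9-H5 distance of 0.76 Å at the product end of the path.

B: How far has each bond come?

A: We need a measure for that: by bond order is meant the Wiberg bond order in the IAO basis, by charge the IAO charge, at B3LYP-D3(BJ)/def2-SVP. The saddle point of the path carries a bond order of 0.46 for H9-C9 at the transition state, a bond order of 0.46 for C5-H5 and a bond order of 0.42 for H9-H5. H9-C9 has made 50% of its change in bond order, and C5-H5 has made 50% of its change in bond order. H9-H5 has made 43% of its change in bond order. The three forming and breaking bonds have made 48% of their change in bond order on average. The blind forecast that the transition state would be central holds: the transition state is central.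

B: Do the two bonds to carbon keep pace?

A: At the transition state, H9-C9 and C5-H5 are about equally far along, and along the path H9-C9 and C5-H5 change together. Overall, along the path the bonds change in one stage.

B: What are the ring bonds doing at that point?

A: The ring has a bond order of 1.22 for C9-C6 at the transition state, a bond order of 1.22 for C4-C5 and a bond order of 1.55 for C6-C4.

B: Where does the charge sit on the hydrogens?

A: The calculation has H9 with a charge of 0.12 e at the reactant end of the path and H9 with a charge of -0.01 e at the transition state. Its partner has the same pair of values: H5 with a charge of 0.12 e at the reactant end of the path and H5 with a charge of -0.01 e at the transition state.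

B: That leaves the height of the climb. How is it counted?

A: One convention covers the energies: barriers are counted from the reactant at its lowest located minimum; unless something else is named they are given in electronic energy, in the gas phase, at ωB97M-V/def2-TZVP//B3LYP-D3(BJ)/def2-SVP.

B: Does the medium move it?

A: For the polar case, going from the gas phase to a conductor-like polarizable continuum model of acetonitrile at B3LYP-D3(BJ)/def2-SVP, in electronic energy, moves the barrier, counted from the reactant at its lowest located minimum, by 0.0 kcal/mol, which counts as about the same. For the nonpolar case, going from the gas phase to the SMD (solvation model based on density) continuum model of toluene at B3LYP-D3(BJ)/def2-SVP, in electronic energy, moves the barrier, counted from the reactant at its lowest located minimum, by 0.2 kcal/mol, which counts as about the same.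

B: And the choice of functional and basis set, with the geometries left alone?

A: With the saddle point and the minima on both sides kept as optimised at B3LYP-D3(BJ)/def2-SVP, the barrier in electronic energy above the reactant at its lowest located minimum in the gas phase comes to 51.7 kcal/mol at B3LYP-D3(BJ)/def2-SVP, 56.5 kcal/mol at B3LYP/6-31G(d), 54.9 kcal/mol at ωB97X-D/def2-SVP, 56.1 kcal/mol at ωB97X-D/def2-TZVP and 54.8 kcal/mol at ωB97M-V/def2-TZVP. The blind forecast of 52.0 kcal/mol for the barrier in electronic energy above the reactant at its lowest located minimum at ωB97M-V/def2-TZVP//B3LYP-D3(BJ)/def2-SVP in the gas phase came out 2.8 kcal/mol too low.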